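How high is the barrier of the step `c1(C(O)=O)nc(nc(c1O)O)-c1cs[cH:8][c:9]1NC(NS(=O)(=O)c1c(c(Cl)ccc1)Cl)=O.[CH3:6]>>C1(=CS[C@H:8]([CH3:6])[C:9]1NC(NS(c1cccc(Cl)c1Cl)(=O)=O)=O)c1nc(c(O)c(O)n1)C(=O)O`?

As drawn, the step is an addition of a small carbon radical to a ring carbon of a five-membered aromatic ring.

Read from the drawing, one bond forms, C8-C6, between the carbon of the methyl radical and the ring carbon C8, and no bond breaks. In the reactant, C8 carries one hydrogen and is bonded to the ring sulfur and to C9. C9 carries the nitrogen of a urea chain, which continues to a sulfonyl group on a dichlorophenyl ring. The other ring neighbour of C9 carries a six-membered ring with two ring nitrogens, two hydroxyl groups and a carboxylic acid group. In the product, C9-C8 becomes single, and the unpaired electron is drawn on C9.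

Three questions are open. How far apart are C8 and C6 at the transition state? How much of the change in C9-C8 appears there? Does the step release energy or take it up?

At the saddle point the calculation yields C8-C6 of length 2.25 Å in the transition structure, and the product shows C8-C6 of length 1.53 Å at the end of the path. The adjacent ring bond has C9-C8 of length 1.36 Å in the path's first minimum, C9-C8 measuring 1.39 Å at the saddle and C9-C8 measuring 1.50 Å at the end of the path.

Now the energies: the scale is gas-phase free energy (1 atm, 298 K, low modes treated after Grimme), from the separated molecules. The neural network potential OrbMol v2 produced energies and geometries. This addition has a barrier of 17.6 kcal/mol. Where does the step end? The two sides are separated by a reaction energy of -14.7 kcal/mol between the separated, relaxed molecules of both sides. The barrier is that of one initial conformer. The potential stands in for ωB97M-V in def2-TZVPD. The energy of the separated reactants was raised by four tenths of a kcal/mol, a shift fitted to DFT on steps of this kind.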